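Read the bonds straight off `COC(=O)[C:4]1=[C:7](F)[CH2:3][C:1](=[O:5])[CH2:6]1>>COC(=O)[C:4]([C:7](F)=[CH2:3])=[CH2:6].[C-:1]#[O+:5]`: C3-C1 and C6-C1 break, and no bond on the right joins two atoms that were unconnected on the left.

The step drawn here, read from left to right, is a cheletropic loss of carbon monoxide from a cyclic ketone to a diene.

What are you looking at on the left? The reactant is `COC(=O)[C:4]1=[C:7](F)[CH2:3][C:1](=[O:5])[CH2:6]1`, and it holds a five-membered ring. You can walk round that ring by label: C1, C3, C7, C4, C6, and back to C1. C1 is the ketone carbon, double-bonded to O5. C3 and C6 are the two methylene carbons, one on either side of C1. C7 and C4 are the two carbons of the ring's double bond, and they stand opposite the ketone carbon.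

What do the reacting atoms carry? C7 carries a fluorine atom. C4 carries the methyl ester group, attached through the ester's carbonyl carbon. These two groups therefore stand on neighbouring ring atoms. C3 is bonded to the fluorine-bearing C7, and C6 is bonded to the ester-bearing C4.

And what stands on the right? There are two molecules. One is `C=C(F)C(=C)C(=O)OC`, an open-chain diene of four carbons, and the other is `[C-:1]#[O+:5]`, carbon monoxide, which is made of C1 and O5.

How do the remaining bonds change? Take them one at a time. C3-C7 rises to a double bond. C4-C6 rises to a double bond. C7-C4 drops to a single bond, and it is now the central bond of the diene. C1-O5 is a double bond in the ketone and a triple bond in carbon monoxide.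

Where does everything end up? C3 and C6 are now the two methylene ends of the diene, while C7 and C4 are its inner carbons. The fluorine atom is still on C7, and the methyl ester group is still on C4. None of the bonds inside the ester group or to the fluorine atom is on the list of changes.

Counted from the minimum at the reactant end of the path, the energies are electronic, at B3LYP-D3(BJ)/def2-SVP in the gas phase; how far a bond has come is measured by the share made of its change in Wiberg bond order from end to end of the path. The step has a barrier of 54.1 kcal/mol and a reaction energy of +29.4 kcal/mol. The saddle point has C3-C1 at 2.47 Å (bond order 0.25) and C6-C1 at 1.90 Å (bond order 0.54). On the mean the two breaking bonds have come 59% of their way at the saddle point; the 333 steps of its class computed alike show a median of 58%, eight of ten between 56% and 60%: this step lies at the upper edge of that span, within a point of its end. Of these steps the half with a reaction energy of +28.4 kcal/mol or under has its saddle points at a median of 57%, the other half at 58%: within a point of each other: in this class the two halves do not part; this step is of the more uphill half. Its class beside two others computed alike, in the order of their median reaction energies; each gives that median and the median of how far the bonds have come at the saddle points: a 1,3-dipolar cycloaddition of a diazo compound to an alkyne, 233 steps: -44.0 kcal/mol, 27%; a transfer of two hydrogens from an amine borane to an imine, 36 steps: -19.1 kcal/mol, 38%; this step's class, 333 steps: +28.4 kcal/mol, 58%. In this step's class the bonds have come within 2 points of the class's median in eight of ten or more of the steps: so much to allow for on a next step of the class. This step's reaction energy is better taken from ωB97M-V/def2-TZVP, which on the same geometries gives +24.2 kcal/mol. At ωB97M-V/def2-TZVP the median reaction energy for this step's class would be about +24 kcal/mol in place of +28.4 kcal/mol.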